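Start with what the drawing can settle. Two molecules meet: `[CH:5]#[N+:6][NH-:1]` and `CC(C)(C)OC[C:4]#[CH:2]`. In the three-atom chain, C5 carries one hydrogen and is triple-bonded to N6, which bears the formal positive charge. Next to N6 stands N1, which bears the formal negative charge and a hydrogen of its own. In the alkyne, C2 is the terminal carbon and carries a hydrogen, while C4 carries the tert-butoxymethyl group. The ether oxygen of that group stands one methylene away from C4, with the tert-butyl group beyond it.

What must happen is plain as well. Each end of the chain has to bond to one alkyne carbon, and a five-membered ring closes. The drawing leaves one thing open: which end meets which carbon. There are two answers. On the substituted carbon at carbon path, C5-C4 and N1-C2 form, and the product is `CC(C)(C)OC[c:4]1[cH:5][n:6][nH:1][cH:2]1`, with the tert-butoxymethyl group on the ring carbon next to C5. On the substituted carbon at nitrogen path, C5-C2 and N1-C4 form, and the product is `CC(C)(C)OC[c:4]1[cH:2][cH:5][n:6][nH:1]1`, with that group on the ring carbon next to N1.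

Which of the two should come with the lower barrier? The forecaster reasoned that the chain would give electrons to the alkyne. It reasoned that the occupied orbital of the chain would be concentrated on C5. The forecaster thought that the alkyl-like arm would push the weight of the alkyne's empty orbital onto C2, and that C4 would be the better match for N1. The forecaster argued that the arm would have more room beside the nitrogen end. The forecaster expected that the substituted carbon at nitrogen path would have the lower barrier.

Any comparison of heights needs a common footing: the setting, unless another is named: electronic energy, ωB97M-V/def2-TZVP//B3LYP-D3(BJ)/def2-SVP, the gas phase, with a barrier measured from the separated molecules. The blind forecast that the substituted carbon at nitrogen path would have the lower barrier does not hold: the barrier in electronic energy above the separated molecules at ωB97M-V/def2-TZVP//B3LYP-D3(BJ)/def2-SVP in the gas phase on the substituted carbon at carbon path, 6.9 kcal/mol, and that on the substituted carbon at nitrogen path, 7.3 kcal/mol, are about the same.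

A sceptic next asks for the width of the gap. The barrier in electronic energy above the separated molecules at ωB97M-V/def2-TZVP//B3LYP-D3(BJ)/def2-SVP in the gas phase of the substituted carbon at nitrogen path and that of the substituted carbon at carbon path lie 0.4 kcal/mol apart, which counts as about the same. And the verdict between the two paths? The substituted carbon at carbon path and the substituted carbon at nitrogen path lie too close to name a winner.

What, then, do the two saddle points look like? At each one the reacting atoms form a ring of five atoms. Any talk of how far a bond has come needs its convention: the bond orders are of Wiberg's kind, in the IAO basis and the charges are IAO charges, at B3LYP-D3(BJ)/def2-SVP.

One saddle point has 2.30 Å for C5-C4 and 2.44 Å for N1-C2 at the transition state of the substituted carbon at carbon path. How do those two forming bonds compare in progress? C5-C4 and N1-C2 are about equally far along at the transition state of the substituted carbon at carbon path. The rival saddle point has 2.29 Å for C5-C2 and 2.49 Å for N1-C4 at the transition state of the substituted carbon at nitrogen path. Where do these structures stand on the way from the separated molecules to the rings? The transition state is early in both paths.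

Can the charges tell the two structures apart? The alkyne carbons are the place to look, and here the calculation has a charge of -0.08 e on C4 at the transition state of the substituted carbon at carbon path and a charge of -0.22 e on C2. The same two carbons on the rival path carry a charge of -0.25 e on C2 at the transition state of the substituted carbon at nitrogen path and a charge of -0.03 e on C4. At the two ends of the chain, the two paths are about the same in the charge on C5 and the charge on N1, all at the transition state.

The two products still have to be compared. The reaction energy in electronic energy between the separate, relaxed molecules of the two sides at ωB97M-V/def2-TZVP//B3LYP-D3(BJ)/def2-SVP in the gas phase on the substituted carbon at carbon path, -111.5 kcal/mol, is higher than that on the substituted carbon at nitrogen path, -114.6 kcal/mol.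

One question remains: how do the two barriers stand at the level of the geometries? The barrier in electronic energy above the separated molecules at B3LYP-D3(BJ)/def2-SVP in the gas phase on the substituted carbon at carbon path, 3.7 kcal/mol, and that on the substituted carbon at nitrogen path, 4.3 kcal/mol, are about the same.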